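Let us begin with what the forecaster could see: the drawn structures, the bonds that change, the level and the medium. It could see no number of the calculation. We write the step on the board as `C=[C:6]([C:8](N)=O)[CH2:1][O:5]O>>C=[C:6]=[CH2:1].N[C:8](=O)[O:5]O`.

Reading the left side, C6 is the inner alkene carbon, and it bears both the amide carbon C8 and the methylene carbon C1. C1 carries the peroxide oxygen O5. As drawn, C8-O5 forms, C8-C6 breaks, C1-O5 breaks, and C1-C6 rises to a double bond. In the transition state the reacting atoms C8, C6, C1 and O5 form a ring of four atoms.

The forecaster pictured one concerted shift of C8 from C6 to O5, coupled with the loss of C1-O5. It reasoned that a four-atom cycle would be electronically unfavourable and that the barrier should be high. The forecaster expected the carbonyl carbon to accept partial bonding from O5 while still attached to C6; that softening should keep the barrier from being extreme. The forecaster reasoned that the cost of making the cumulated product would push the transition state toward the middle of the path. The forecaster expected C8-C6 to be partly broken and C8-O5 partly formed at that central point.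

With that on the board, we turn to the calculation. The computed path carries a single imaginary frequency of 639i cm-1, and the path has a single stage. Before we talk about any energy, we agree on one convention: barriers are counted from the minimum at the reactant end of the path; unless something else is named they are given in electronic energy, in the gas phase, at M06-2X/def2-TZVP//B3LYP-D3(BJ)/def2-SVP. Now for the height of the climb: the barrier in electronic energy above the minimum at the reactant end of the path in the gas phase, always with the saddle point and the minima on both sides as optimised at B3LYP-D3(BJ)/def2-SVP, comes to 79.9 kcal/mol at B3LYP-D3(BJ)/def2-SVP, 82.8 kcal/mol at ωB97M-V/def2-TZVP and 85.0 kcal/mol at M06-2X/def2-TZVP. The blind forecast of 47.0 kcal/mol for the barrier in electronic energy above the minimum at the reactant end of the path at M06-2X/def2-TZVP//B3LYP-D3(BJ)/def2-SVP in the gas phase came out 38.0 kcal/mol too low. The step as a whole carries a 20.5 kcal/mol reaction energy in electronic energy between the minima at the two ends of the path at M06-2X/def2-TZVP//B3LYP-D3(BJ)/def2-SVP in the gas phase.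

Next we look at the geometry, one bond at a time. Between the amide carbon and the alkene, the calculation has a C8-C6 distance of 1.51 Å at the reactant end of the path and then a C8-C6 distance of 1.90 Å at the transition state. The forecast of 2.05 Å for C8-C6 came out 0.15 Å too long, which counts as a hit. For the link between the amide carbon and the peroxide oxygen, the optimised structures give a C8-O5 distance of 1.36 Å at the product end of the path beside a C8-O5 distance of 1.61 Å at the transition state. The forecast of 1.95 Å for C8-O5 came out 0.34 Å too long. Between the methylene carbon and the peroxide oxygen we find a C1-O5 distance of 1.41 Å at the reactant end of the path and then a C1-O5 distance of 2.02 Å at the transition state.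

What moves in the imaginary mode? C8-C6 makes up 74% of the stretching of the three forming and breaking bonds in the imaginary mode, while C8-O5 makes up 14% of the stretching of the three forming and breaking bonds in the imaginary mode and C1-O5 makes up 12% of the stretching of the three forming and breaking bonds in the imaginary mode.

To ask how far each bond has travelled, we need a measure: bond orders are Wiberg bond orders in the IAO basis and charges are IAO charges, at B3LYP-D3(BJ)/def2-SVP. At the amide carbon we read a charge of 0.43 e on C8 at the reactant end of the path and then a charge of 0.52 e on C8 at the transition state. At the peroxide oxygen we read a charge of -0.23 e on O5 at the reactant end of the path and then a charge of -0.22 e on O5 at the transition state. The three bonds that form or break show a bond order of 0.63 for C8-O5, a bond order of 0.45 for C8-C6 and a bond order of 0.34 for C1-O5. Between the two carbons of the new cumulated unit the calculation has a bond order of 1.40 for C1-C6. The bond order of C8-C6 at the transition state, 0.45, is larger than that of C1-O5, 0.34. On the scale of change, C8-O5 stands at 61% of its change in bond order at the transition state, C8-C6 stands at 54% of its change in bond order and C1-O5 stands at 65% of its change in bond order. On average the three forming and breaking bonds stand at 60% of their change in bond order, with a synchronicity of 0.95 at the transition state. The blind forecast that the transition state would be central does not hold: this is a late transition state.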